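Two bonds have to be made and one has to be broken before `N/[CH:6]=[CH:7]\C[C:4](=O)[O:9]O` can become `N[CH:6]([O:9]O)[CH:7]1C[C:4]1=O`. C4-C7 forms. C6-O9 forms. C4-O9 breaks. The drawn structures add a fourth change: C6-C7, drawn double in the reactant, drops to a single bond in the product.

What do the structures say by themselves? C4 is the carbonyl carbon of the peroxy acid group, and O9 is the oxygen that links it to the hydroxyl oxygen. C7 is the alkene carbon next to the methylene group, and C6 is the alkene carbon that carries the amino group. C4 and C7 are both joined to that methylene carbon, so the new carbon-carbon bond closes a three-membered ring with the carbonyl group kept on it. The hydroperoxy group leaves the carbonyl carbon and ends on the carbon that bears the nitrogen. The four reacting atoms, C4, C7, C6 and O9, make up a ring of four in the transition state.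

That much is bookkeeping, and it leaves the real questions open. Do the two new bonds change side by side or one after the other? Where on the path does the transition state lie? How high is the climb?

None of these can be asked without agreed terms. For how far a bond has come, by bond order is meant the Wiberg bond order in the IAO basis. For energies, barriers are counted from the minimum at the reactant end of the path; unless something else is named they are given in electronic energy, in the gas phase, at B3LYP-D3(BJ)/def2-SVP.

The place to begin looking is near the reactant end, with attention on the distance from C4 to C7 and on the link that O9 keeps to its carbonyl carbon. The calculation finds that at 24% of the stretch of the path in which the bonds change the electronic energy at B3LYP-D3(BJ)/def2-SVP in the gas phase is 43.9 kcal/mol above the minimum at the reactant end of the path, with C4-C7 at 1.89 Å (bond order 0.27), C6-O9 at 2.33 Å (0.03), C4-O9 at 1.56 Å (0.75).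

What has to be known next is the position of the top. According to the calculation, the transition state lies at 52% of the stretch of the path in which the bonds change. How do the three distances stand beside it? There, at 51% of the stretch of the path in which the bonds change the electronic energy at B3LYP-D3(BJ)/def2-SVP in the gas phase is 64.9 kcal/mol above the minimum at the reactant end of the path, with C4-C7 at 1.62 Å (bond order 0.70), C6-O9 at 2.03 Å (0.30), C4-O9 at 1.79 Å (0.45).

Now the height itself, which a sceptic wants from two methods. On the geometry's own level the calculation gives a barrier of 64.9 kcal/mol in electronic energy above the minimum at the reactant end of the path at B3LYP-D3(BJ)/def2-SVP in the gas phase. Single points on the same geometries give a barrier of 65.9 kcal/mol in electronic energy above the minimum at the reactant end of the path at ωB97M-V/def2-TZVP//B3LYP-D3(BJ)/def2-SVP in the gas phase.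

Beyond the top, the thing to watch is whether O9 has arrived at C6 and what remains of its old link to C4. Near the product end of the stretch, the calculation finds that at 99% of the stretch of the path in which the bonds change the electronic energy at B3LYP-D3(BJ)/def2-SVP in the gas phase is 44.5 kcal/mol above the minimum at the reactant end of the path, with C4-C7 at 1.49 Å (bond order 0.93), C6-O9 at 1.50 Å (0.82), C4-O9 at 2.38 Å (0.04).

One question is still unanswered: what is the sequence of the two new bonds, the one that closes the ring and the one that delivers the hydroperoxy group? Each has a midpoint that can be located. In the calculation C4-C7 is half changed at 38% of the stretch of the path in which the bonds change, and C6-O9 is half changed at 61% of that stretch. As for the sequence itself, along the path C6-O9 lags behind C4-C7.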